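Question: for the addition of `C#CC(F)(F)F` to `[CH2-]/[N+](C)=C\C#N`, follow the path from the complex of the two partners to the ring product, and say where the transition state lies and how the two new bonds develop.

Start with what the drawings show. In `C/[N+:8]([CH2-:1])=[CH:9]/C#N` the nitrogen N8 carries a formal positive charge and a methyl group. On one side of it stands C1, a methylene carbon with a formal negative charge. On the other side stands C9, drawn with a double bond to N8, bearing one hydrogen and the cyano group. In `FC(F)(F)[C:3]#[CH:6]` the triple bond joins C3, which bears the trifluoromethyl group, to C6, which bears only a hydrogen. The product `C[N:8]1[CH2:1][CH:6]=[C:3](C(F)(F)F)[C@@H:9]1C#N` is a five-membered ring made of one nitrogen and four carbons. To reach it, C9-C3 forms and C1-C6 forms. So the carbon with the cyano group ends up next to the carbon with the trifluoromethyl group, and the two unsubstituted ends meet each other. The bond C3-C6, drawn triple in the alkyne, is drawn double in the ring, and N8-C9 drops from a double to a single bond. The formal charges on N8 and C1 are gone in the product.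

Three things are open. Where on the path does the transition state lie? How high is it? Do the two new bonds change in one go or in separate phases, and how does one stand against the other at the top?

Two conventions come before any number. On the bonds, bond orders are Wiberg bond orders in the IAO basis. On the energies, unless something else is named, an energy here is an electronic energy at B3LYP-D3(BJ)/def2-SVP in the gas phase, and a barrier is counted from the complex of the two partners.

Look at the two carbon-carbon gaps near the reactant end of the path. 2% into the stretch of the path in which the bonds change, the electronic energy at B3LYP-D3(BJ)/def2-SVP in the gas phase stands at 1.7 kcal/mol above the complex of the two partners; C9-C3 is 2.77 Å long (bond order 0.07), C1-C6 is 2.75 Å long (0.08).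

The next thing to look for is the top of the energy profile. In the calculation, the transition state comes at 25% of the stretch of the path in which the bonds change. By that measure, judged by how far the bond changes have come, the transition state is early. The height of this point comes out as a barrier of 3.2 kcal/mol in electronic energy above the complex of the two partners at B3LYP-D3(BJ)/def2-SVP in the gas phase. A single-point energy on the same geometry yields a barrier of 3.8 kcal/mol in electronic energy above the complex of the two partners at ωB97M-V/def2-TZVP//B3LYP-D3(BJ)/def2-SVP in the gas phase.

How do the two new bonds compare at the top? The computed bond orders say that at the transition state, C1-C6 and C9-C3 are about equally far along. As for the course of the whole change, along the path the bonds change in one stage.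

Beyond the top, each new bond has a midpoint of its own. For the bond between the substituted carbons, C9-C3 reaches half of its change at 54% of the stretch of the path in which the bonds change. For the bond between the unsubstituted ends, C1-C6 reaches half of its change at 48% of that stretch.

What remains is to look at the same two gaps, and at the energy, on the product side of these midpoints. 75% into the stretch of the path in which the bonds change, the electronic energy at B3LYP-D3(BJ)/def2-SVP in the gas phase stands at 32.6 kcal/mol below the complex of the two partners; C9-C3 is 1.91 Å long (bond order 0.74), C1-C6 is 1.77 Å long (0.87).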